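Bonds to make and break in `CC(C)(C)[N+:9](=[CH2:1])[O-:5].C[C:3]#[CH:6]>>CC(C)(C)[N:9]1[CH2:1][CH:6]=[C:3](C)[O:5]1`: that is where these notes start. As drawn, from left to right, this step is a 1,3-dipolar cycloaddition of a nitrone to an alkyne. C1-C6 forms and O5-C3 forms, and those are the two new bonds. C1-N9 drops to a single bond. C6-C3 drops to a double bond. N9-O5 is drawn as a single bond on both sides of the arrow. Nothing is drawn as breaking outright.

Now the molecules. The nitrone, `[CH2:1]=[N+:9]([O-:5])C(C)(C)C`, has C1, N9 and O5 in a row. C1 is a methylene end, with two hydrogens and its double bond to N9. N9 carries the formal plus charge and a tert-butyl group. O5 carries the formal minus charge and is bonded to N9 alone. The alkyne partner, `[CH:6]#[C:3]C`, is propyne. C6 is its terminal carbon, with one hydrogen. C3 is its internal carbon and bears the methyl group.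

The two ends of the alkyne differ, and the drawing shows one pairing of ends: the methylene end C1 bonds to the hydrogen-bearing C6, and the oxygen O5 bonds to the methyl-bearing C3. The tert-butyl group and the methyl group are spectators as drawn, with none of their own bonds changing. Every atom of the two molecules ends up in the one product.

What is new in `C[C:3]1=[CH:6][CH2:1][N:9](C(C)(C)C)[O:5]1` is a neutral ring of five atoms with nitrogen and oxygen as neighbours: the formal charges are gone, N9 bears three single bonds, C1 is a ring methylene, and the ring's double bond lies between C6 and C3, with the methyl group on C3.

Both barriers count from the separated molecules, at B3LYP-D3(BJ)/def2-SVP in the gas phase, with geometries and harmonic frequencies of that level; in this class two molecules meet at the saddle point. Zero-point energy is what a molecule's vibrations keep at absolute zero; a barrier takes in its change from starting point to saddle point. This reaction's barrier: 8.5 kcal/mol in electronic energy, 9.8 kcal/mol with zero-point energy; the correction is +1.3 kcal/mol. 203 reactions counted for the class: a median correction of +1.1 kcal/mol, four in five between +0.8 kcal/mol and +1.4 kcal/mol. For a further reaction of the class: its electronic barrier plus 1.1 kcal/mol, margin 0.3 kcal/mol: enough in at least four of five counted reactions. This reaction's own sum, 9.6 kcal/mol, misses the computed 9.8 kcal/mol by 0.2 kcal/mol: inside the margin.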